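Which bonds change in the step `FC(F)[C:6]#[C:9][CH2:2][O:3][CH:5]=[CH2:1]>>FC(F)[C:6]([CH2:1][CH:5]=[O:3])=[C:9]=[CH2:2]`, and how high is its barrier? The ring of atoms in which the bonds change runs C1, C5, O3, C2, C9, C6, and at the saddle point these six reacting atoms form a ring. In the reactant, C1 is a terminal methylene carbon doubly bonded to C5, and C5 carries O3: a vinyl group on oxygen. O3 also holds the methylene carbon C2, and C2 stands on C9, one end of a carbon-carbon triple bond. The other end of that triple bond, C6, bears the difluoromethyl group. Read along the chain, C1 and C6 are the two outer atoms of an unbroken run of six, with the oxygen inside it. In the product, C1 is bonded to C6. One bond forms: C1-C6 is the new bond, and it joins two carbon atoms. One bond breaks: O3-C2 is lost, and the oxygen stays with C5 while C2 stays with C9. The other four bonds of the ring change order as drawn. C5-O3 rises to a double bond, and C5 and O3 become the aldehyde group. C1-C5 drops to a single bond, and C1 is now the methylene link between C6 and the aldehyde carbon. C2-C9 rises to a double bond. C9-C6 drops to a double bond. C2, C9 and C6 make up the allene of the product, with C2 as its terminal methylene carbon and C6 still bearing the difluoromethyl group. No atom enters or leaves: the product is an isomer of the reactant, and neither side carries a formal charge.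

Each number in a solvent rests on single points at the gas-phase geometries, in electronic energy at B3LYP-D3(BJ)/def2-SVP, and is set against the gas phase; the barrier is counted from the minimum at the reactant end of the path; up to 0.5 kcal/mol counts as about the same. In the calculation this step has a barrier of 23.7 kcal/mol in the gas phase. In acetonitrile the conductor-like model raises the barrier by 0.1 kcal/mol and SMD lowers it by 0.8 kcal/mol: the first counts as about the same as in the gas phase. In toluene the conductor-like model leaves the barrier unchanged to the tenth of a kcal/mol and SMD lowers it by 0.8 kcal/mol: the first counts as about the same as in the gas phase. In the conductor-like model the barrier comes out about the same in acetonitrile and in toluene: 0.1 kcal/mol apart. By charge is meant the IAO charge. The labelled atoms are C1, C2, C5, C6, C9 and O3 of the drawn reaction, the atoms of the ring, and the bonds that change at them are C1-C6, which forms, O3-C2, which breaks, and C5-O3, C1-C5, C2-C9 and C9-C6, which change order. At the transition state the labelled atoms bear 0.15 e more charge, signs aside, than at the reactant end of the path. In every 100 steps computed alike whose labelled atoms bear over 0.10 e more charge, signs aside, at the transition state, acetonitrile in the conductor-like model lowers the barrier in 64, raises it in 16 and leaves it about the same in 20: this step belongs to the 20 with about the same barrier; in SMD acetonitrile lowers this step's barrier.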